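`C/[C:8](C(=O)O)=[C:3](/[OH:1])[C:4](N)=O`

In the reactant of this step, C8 carries a methyl group and a carboxylic acid group, and C3, its partner across the carbon-carbon double bond, carries the hydroxyl oxygen O1 and C4, the carbonyl carbon of a primary amide group: `C/[C:8](C(=O)O)=[C:3](/[OH:1])[C:4](N)=O>>[H]/[O+:1]=[C-:3]\[C:8](C)(C(=O)O)[C:4](N)=O`. The class of this step gathers steps that start from one molecule, drawn from a public data set and recomputed alike, in each of which, as here, a carbon-carbon bond forms, a carbon-carbon bond breaks, a carbon-oxygen single bond becomes a double bond and a carbon-carbon double bond becomes a single bond. In the steps of one class the same bonds change and the same ones share an atom; the members have at most 10 non-hydrogen atoms.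

What kind of molecule starts the step? It is a neutral open-chain enol with no ring anywhere in it. The hydroxyl group stands on one carbon of the double bond, C3. The acid group and the amide group stand on opposite carbons of that bond, the acid on C8 and the amide on C3. C4 has a doubly bonded oxygen and an amino nitrogen as its two remaining neighbours.

Which bonds change, and between which atoms? The amide carbon C4 changes its partner from C3 to C8: C4-C8 forms and C3-C4 breaks. C3-O1 rises to a double bond, and C3-C8 drops to a single bond.

What ring belongs to this shift? At the saddle point, C3, C4 and C8 form a three-membered ring, and O1 lies outside it.

What is new in the product? C8 now bears four carbon neighbours: the methyl carbon, the acid carbon, C4 and C3. C3 has two neighbours, C8 and O1, and a formal negative charge. O1 bears a hydrogen and a formal positive charge.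

The geometries come from B3LYP-D3(BJ)/def2-SVP; the barriers, electronic energies in the gas phase, count from the minimum at the reactant end of the path. Between B3LYP-D3(BJ)/def2-SVP and ωB97M-V/def2-TZVP this step's barrier moves by -3.0 kcal/mol: from 78.9 kcal/mol to 75.9 kcal/mol. Over 73 steps of the class, computed alike, that change has a median of -2.7 kcal/mol; its middle eight tenths run from -4.4 kcal/mol to -0.3 kcal/mol: this step lies inside that span. What carries over to a next step computed alike is the barrier at B3LYP-D3(BJ)/def2-SVP plus the class's median, with an allowance of 2.4 kcal/mol, as an estimate of the barrier at ωB97M-V/def2-TZVP: eight of ten or more of the counted steps lay inside. Left as it stands, this step's 78.9 kcal/mol at B3LYP-D3(BJ)/def2-SVP lies 3.0 kcal/mol from its barrier at ωB97M-V/def2-TZVP; the class's median added gives a sum of 76.2 kcal/mol, 0.3 kcal/mol away: within the allowance. This step belongs to the 73 steps counted.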